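Seeing `C[C:9](C)=[CH:7]O.C[C:5](=O)[NH2:4]>>C[C:5](=O)[CH:7](O)[C:9](C)(C)[NH2:4]`, the forecaster thought of a four-center rearrangement. Partner A is `C[C:5]([NH2:4])=O`, which bears N4 and C5, and partner B is `C[C:9](C)=[CH:7]O`, which bears C7 and C9. Partner A carries a methyl group, a carbonyl oxygen and N4 on C5. Partner B has a hydroxyl group on C7 and two methyl groups on C9, with C7 and C9 joined by a double bond. As drawn, C5-C7 forms and N4-C9 forms, C5-N4 breaks, and C9-C7 drops to a single bond. The atoms C5, N4, C9 and C7 make up a ring of four atoms at the transition state.

The forecaster reasoned that a cyclic process of this kind would be electronically disfavoured. It argued that the carbonyl would strengthen the carbon-nitrogen bond of the amide and that breaking this bond would cost more than breaking a plain single bond. The forecaster mistakenly held that the hydroxyl group should make C7 the nucleophilic end of the double bond, which in an enol is the far carbon, here C9, and on that premise thought that C7 would suit an electrophilic carbonyl carbon. The two methyl groups should stabilise positive character on C9 as the nitrogen arrives. The forecaster judged that this help would be small. It reasoned that nitrogen would be a poor leaving group from an amide and a weak nucleophile. The forecaster reasoned from these costs to a figure for the barrier. It thought that trading the amide bond and a pi bond for two ordinary sigma bonds would leave the energy roughly level, so the saddle point should lie near the middle of the path. Both forming bonds should be substantially developed in so tight an arrangement. The forecaster expected the carbon-carbon contact to be the shorter of the two since, on its mistaken premise about C7, that enol carbon would attack as the nucleophile.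

The calculation locates a saddle point with a single imaginary frequency of 541i cm-1, and the path runs in one stage. Energies are given in electronic energy at ωB97M-V/def2-TZVP//B3LYP-D3(BJ)/def2-SVP in the gas phase, unless something else is named, and a barrier is counted from the separated molecules. A first figure comes to a barrier of 43.4 kcal/mol in electronic energy above the separated molecules at B3LYP-D3(BJ)/def2-SVP in the gas phase. The figure carried forward is a barrier of 47.1 kcal/mol in electronic energy above the separated molecules at ωB97M-V/def2-TZVP//B3LYP-D3(BJ)/def2-SVP in the gas phase. The blind forecast of 55.0 kcal/mol for the barrier in electronic energy above the separated molecules at ωB97M-V/def2-TZVP//B3LYP-D3(BJ)/def2-SVP in the gas phase lies 7.9 kcal/mol over the calculated value.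

Bending the two partners into shape takes energy: the electronic distortion energy of partner A at B3LYP-D3(BJ)/def2-SVP in the gas phase, 35.7 kcal/mol, is larger than that of partner B, 21.1 kcal/mol. Against this stands an electronic interaction energy of -13.3 kcal/mol between the two distorted partners at the transition state at B3LYP-D3(BJ)/def2-SVP in the gas phase. Two orbital pairings are open to the partners, and the gap from the HOMO of partner A to the LUMO of partner B at B3LYP-D3(BJ)/def2-SVP, 7.8 eV, is larger than the gap from the HOMO of partner B to the LUMO of partner A at B3LYP-D3(BJ)/def2-SVP, 6.6 eV.

The ring itself comes next. The optimised structure has a C5-C7 distance of 1.80 Å at the transition state. The forecast of 2.05 Å for C5-C7 is 0.25 Å longer than the calculated value. The new bond ends at a C5-C7 distance of 1.54 Å at the product end of the path. The other forming bond appears with an N4-C9 distance of 2.14 Å at the transition state. The forecast of 2.10 Å for N4-C9 is 0.04 Å shorter than the calculated value and counts as a hit. This bond ends at an N4-C9 distance of 1.47 Å at the product end of the path. The amide bond starts from a C5-N4 distance of 1.35 Å at the reactant end of the path and stands at a C5-N4 distance of 1.54 Å at the transition state.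

How far has each bond come? Bond orders are Wiberg bond orders in the IAO basis and charges are IAO charges, at B3LYP-D3(BJ)/def2-SVP. The saddle point carries C5-C7 with a bond order of 0.59 at the transition state, N4-C9 with a bond order of 0.30 and C5-N4 with a bond order of 0.85. The remaining ring bond is C9-C7 with a bond order of 1.17. C5-C7 has made 62% of its change in bond order; N4-C9 has made 30% of its change in bond order; C5-N4 has made 33% of its change in bond order. On average the three forming and breaking bonds stand at 42% of their change in bond order. The blind forecast that the transition state would be central holds: this is a central transition state.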